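`C[C:2]1([NH:8][CH:3]=O)NC[CH2:1]1`

Which bonds must be made and broken between C1, C2, C3 and N8 in `C[C:2]1([NH:8][CH:3]=O)NC[CH2:1]1>>[H]/[N:8]=[C:2](/C)NC[CH2:1][CH:3]=O`, and what barrier does this step carry?

The steps of one class all share one pattern of changing bonds between the same elements; in this step a carbon-carbon bond forms, a carbon-carbon bond breaks, a carbon-nitrogen bond breaks and a carbon-nitrogen single bond becomes a double bond; the members are steps that start from one molecule, taken from two public data sets and computed anew. For the class it counts which bonds change and which of them share an atom, nothing else in the molecule; no member has more than 10 non-hydrogen atoms.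

C1-C3 must form, C1-C2 and C3-N8 must break, and C2-N8 rises to a double bond. Each of these four atoms stands in two of the changing bonds: C1 in C1-C3 and C1-C2, C3 in C1-C3 and C3-N8, N8 in C3-N8 and C2-N8, C2 in C2-N8 and C1-C2. The reactant `C[C:2]1([NH:8][CH:3]=O)[CH2:1]CN1` is a four-membered ring of C2, C1, a second methylene carbon and a ring nitrogen bearing one hydrogen. C2 is the ring carbon with no hydrogen: it bears a methyl group and N8. C1 is a ring methylene carbon. N8 bears one hydrogen and the formyl carbon C3, which has one hydrogen and a double bond to oxygen. At the saddle point the reacting atoms C1, C2, N8 and C3 form a ring of four atoms. The product `[H]/[N:8]=[C:2](/C)NC[CH2:1][CH:3]=O` is an open chain: C2 is now an amidine carbon, double-bonded to N8, which bears one hydrogen, and C1 now bears C3, which ends the chain as an aldehyde.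

Barriers from the minimum at the reactant end of the path, in electronic energy, in the gas phase, on geometries optimised at B3LYP-D3(BJ)/def2-SVP. From M06-2X/def2-TZVP to ωB97M-V/def2-TZVP this step's barrier goes from 75.2 kcal/mol to 75.6 kcal/mol: by +0.4 kcal/mol. Its class, 162 steps computed alike, has a median of -0.3 kcal/mol for that change, with eight of ten from -1.4 kcal/mol to +1.0 kcal/mol: this step lies inside that span. The class's median move is small, -0.3 kcal/mol, so it is the allowance that counts; the barrier at ωB97M-V/def2-TZVP of a next step computed alike is estimated by its barrier at M06-2X/def2-TZVP with the class's median added, give or take 1.3 kcal/mol: it held in eight of ten or more of these steps. This step's own barriers, 75.2 kcal/mol at M06-2X/def2-TZVP and 75.6 kcal/mol at ωB97M-V/def2-TZVP, differ by 0.4 kcal/mol; the class's median added gives a sum of 74.9 kcal/mol, 0.7 kcal/mol away: within the allowance; for this one step adding the median widens the miss. This step is one of the 162 steps counted.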